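One group separates the two reactions: the alkene `C/[CH:6]=[CH:3]/OC(F)(F)F` carries trifluoromethoxy on C3, the alkene `C/[CH:6]=[CH:3]/CC#N` carries cyanomethyl there, and the azide `CS(=O)(=O)[N:1]=[N+:9]=[N-:7]` is common to both. The atom attached to C3 thus differs, an oxygen in the trifluoromethoxy member and a methylene carbon, bearing the cyano group, in the cyanomethyl member. The neighbouring alkene carbon, C6, carries a methyl group throughout. In the azide, N1 bears the methanesulfonyl group and N7 is the free end of the chain, with N9 between them.

The trifluoromethoxy member is drawn as `CS(=O)(=O)[N:1]=[N+:9]=[N-:7].C/[CH:6]=[CH:3]/OC(F)(F)F>>CS(=O)(=O)[N:1]1[N:9]=[N:7][C@H:3](OC(F)(F)F)[C@H:6]1C`, and the cyanomethyl member as `CS(=O)(=O)[N:1]=[N+:9]=[N-:7].C/[CH:6]=[CH:3]/CC#N>>CS(=O)(=O)[N:1]1[N:9]=[N:7][C@H:3](CC#N)[C@H:6]1C`. In each, N1-C6 forms and N7-C3 forms, C6-C3 and N1-N9 drop to single bonds, and the product holds a ring of five atoms: N1, N9, N7, C3 and C6. The varied group therefore stands directly on a reacting atom, one that gains a bond to N7.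

What does this one change do to the barrier, and what does it do at the transition state of each member? For all the energies that follow, the level is ωB97M-V/def2-TZVP//B3LYP-D3(BJ)/def2-SVP in the gas phase, the energies are given in electronic energy and a barrier is counted from the separated molecules, unless something else is named. The calculation finds that going from the trifluoromethoxy member to the cyanomethyl member lowers the barrier in electronic energy above the separated molecules at ωB97M-V/def2-TZVP//B3LYP-D3(BJ)/def2-SVP in the gas phase by 5.5 kcal/mol, from 22.9 kcal/mol to 17.4 kcal/mol.

Now the transition states, for which by bond order is meant the Wiberg bond order in the IAO basis, by charge the IAO charge, at B3LYP-D3(BJ)/def2-SVP. The group stands on C3. The bond to ask about next is therefore N7-C3, at the substituted carbon, and then N1-C6, at the carbon next to it. How far has each of them come in the two members, and what charge do the nitrogen ends carry? In the optimised structures, the two members are about the same in the share of its change in bond order that N1-C6 has made, the share of its change in bond order that N7-C3 has made, the charge on N1 and the charge on N7, all at the transition state. As for the position on the path, the transition state is early in both members.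

The alkene carbons remain to be compared. On the carbon that bears the varied group, the charge on C3 at the transition state of the cyanomethyl member, -0.15 e, is more negative than that at the transition state of the trifluoromethoxy member, 0.02 e. At the methyl-bearing carbon, the charge on C6 at the transition state of the trifluoromethoxy member, -0.09 e, is more negative than that at the transition state of the cyanomethyl member, -0.05 e.

Where does the step end in each member? For the two ring products, the reaction energy in electronic energy between the separate, relaxed molecules of the two sides at ωB97M-V/def2-TZVP//B3LYP-D3(BJ)/def2-SVP in the gas phase for the cyanomethyl member, -31.5 kcal/mol, is lower than that for the trifluoromethoxy member, -29.5 kcal/mol. The two barriers also stand side by side in a second calculation, where the barrier in electronic energy above the separated molecules at B3LYP-D3(BJ)/def2-SVP in the gas phase for the cyanomethyl member, 9.4 kcal/mol, is lower than that for the trifluoromethoxy member, 14.9 kcal/mol.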